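Start with what the two partners carry. In `COC(=O)[CH:3]=[N+:6]=[N-:7]` the carbon C3 bears one hydrogen and the methyl ester group, and it is bonded to N6, which has the formal plus charge; the end nitrogen, N7, has the formal minus charge. In `C[C:1]#[C:8]C=O` the triple bond joins C1, which bears a methyl group, to C8, which bears the aldehyde group. The step as drawn is `COC(=O)[CH:3]=[N+:6]=[N-:7].C[C:1]#[C:8]C=O>>COC(=O)[C@H:3]1[N:6]=[N:7][C:1](C)=[C:8]1C=O`.

The step drawn here, read from left to right, is a 1,3-dipolar cycloaddition of a diazo compound to an alkyne.

Two bonds form, C3-C8 and N7-C1. C3, N6, N7, C1 and C8 close into a ring of five atoms. C3-N6 drops to a single bond, and C8-C1 ends as a double bond. The ester group and the aldehyde group end up on neighbouring ring carbons, C3 and C8, and the methyl group sits on C1, the ring carbon bonded to N7.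

How high is the pass between these two molecules and that ring? Is there one answer, or does the figure depend on the method used to work out the energy of the same structures? What does a solvent around them do to it?

A convention comes first: what follows is electronic energy at ωB97M-V/def2-TZVP on geometries from B3LYP-D3(BJ)/def2-SVP in the gas phase, with each barrier counted from the separated molecules, wherever nothing else is named. For this saddle point the calculation gives an 18.0 kcal/mol barrier at ωB97M-V/def2-TZVP//B3LYP-D3(BJ)/def2-SVP in the gas phase, in electronic energy, above the separated molecules.

Now keep the structures untouched and change only the method. With the saddle point and the minima on both sides kept as optimised at B3LYP-D3(BJ)/def2-SVP, the barrier in electronic energy above the separated molecules in the gas phase comes to 12.9 kcal/mol at B3LYP-D3(BJ)/def2-SVP, 17.3 kcal/mol at M06-2X/6-311+G(d,p), 21.1 kcal/mol at ωB97X-D/def2-TZVP and 18.0 kcal/mol at ωB97M-V/def2-TZVP. Two of those figures can also be read as shifts. With B3LYP-D3(BJ)/def2-SVP as the reference, M06-2X/6-311+G(d,p)//B3LYP-D3(BJ)/def2-SVP gives a barrier, counted from the separated molecules, that is 4.4 kcal/mol higher, in electronic energy in the gas phase. Alongside it, with B3LYP-D3(BJ)/def2-SVP as the reference, ωB97X-D/def2-TZVP//B3LYP-D3(BJ)/def2-SVP gives a barrier, counted from the separated molecules, that is 8.2 kcal/mol higher, in electronic energy in the gas phase.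

Last comes the solvent. Acetonitrile goes first, with two models. At B3LYP-D3(BJ)/def2-SVP, in electronic energy, a conductor-like polarizable continuum model of acetonitrile in place of the gas phase raises the barrier, counted from the separated molecules, by 2.8 kcal/mol. Alongside it, at B3LYP-D3(BJ)/def2-SVP, in electronic energy, the SMD (solvation model based on density) continuum model of acetonitrile in place of the gas phase raises the barrier, counted from the separated molecules, by 2.5 kcal/mol. Toluene comes next, also with two models. At B3LYP-D3(BJ)/def2-SVP, in electronic energy, a conductor-like polarizable continuum model of toluene in place of the gas phase raises the barrier, counted from the separated molecules, by 1.5 kcal/mol. Alongside it, at B3LYP-D3(BJ)/def2-SVP, in electronic energy, the SMD (solvation model based on density) continuum model of toluene in place of the gas phase raises the barrier, counted from the separated molecules, by 1.7 kcal/mol.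

That leaves the place where the step leads, the ring `COC(=O)[C@H]1N=NC(C)=C1C=O`. The ring closure has a reaction energy of -39.3 kcal/mol at B3LYP-D3(BJ)/def2-SVP in the gas phase, in electronic energy, between the minima at the two ends of the path. The step shows a reaction energy of -44.9 kcal/mol at ωB97M-V/def2-TZVP//B3LYP-D3(BJ)/def2-SVP in the gas phase, in electronic energy, between the minima at the two ends of the path.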